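I start with what is drawn. The hydrogen member is `O=c1[nH]nco1`, a ring of five atoms, and the whole change is `O=[c:6]1[o:8][cH:1][n:3][nH:9]1>>O=[C:6]=[O:8].[N+:3](=[CH-:1])=[NH:9]`. The methyl member is `C[c:1]1[n:3][nH:9][c:6](=O)[o:8]1`, the same ring with a methyl group on C1. I read the ring atom by atom. C1 is bonded to O8 and to N3. N3 is bonded to N9, which bears a hydrogen. N9 is bonded to C6, the carbonyl carbon, and C6 is bonded to O8. Two bonds break. N9-C6 breaks. C1-O8 breaks. Carbon dioxide leaves with C6 and O8, and the fragment with C1, N3 and N9 remains, drawn with a formal negative charge on C1. The varied group therefore sits directly on an atom that loses a bond.

What would one say from the structures alone? The forecaster reasoned that C1 would take on carbanion-like charge along the path. It reasoned that a methyl group pushes electron density toward that carbon and should be unwelcome there. The forecaster also thought that the same donation would steady the starting ring. It expected the hydrogen member to have the lower barrier, and it expected the gap to be small, since the forecaster judged the group to be remote from N9-C6.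

I need energies now, and energies are given in electronic energy at ωB97M-V/def2-TZVP//B3LYP-D3(BJ)/def2-SVP in the gas phase, unless something else is named, and a barrier is counted from the minimum at the reactant end of the path. On which member comes out where, the blind forecast that the hydrogen member would have the lower barrier does not hold: the barrier in electronic energy above the minimum at the reactant end of the path at ωB97M-V/def2-TZVP//B3LYP-D3(BJ)/def2-SVP in the gas phase for the methyl member, 58.3 kcal/mol, is lower than that for the hydrogen member, 64.4 kcal/mol. For the size of the difference, the blind forecast of 1.5 kcal/mol for the gap by which the hydrogen member would lie below the other, both barriers taken in electronic energy above the minimum at the reactant end of the path at ωB97M-V/def2-TZVP//B3LYP-D3(BJ)/def2-SVP in the gas phase, came out 7.6 kcal/mol too large. Put as one number, the barrier in electronic energy above the minimum at the reactant end of the path at ωB97M-V/def2-TZVP//B3LYP-D3(BJ)/def2-SVP in the gas phase of the methyl member lies 6.1 kcal/mol below that of the hydrogen member.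

Now I look at each saddle point, where the reacting atoms form a ring of five atoms. A convention before anything else: the charges are IAO charges and the bond orders are of Wiberg's kind, in the IAO basis, at B3LYP-D3(BJ)/def2-SVP. The group stands on C1. I ask about C1-O8. In the optimised structures, C1-O8 at the transition state of the hydrogen member, 2.34 Å, is shorter than that bond at the transition state of the methyl member, 2.45 Å. Next the other breaking bond: N9-C6 at the transition state of the hydrogen member, 1.72 Å, is longer than that bond at the transition state of the methyl member, 1.66 Å. Within each member I check the two bonds against one another. I find that at the transition state of the hydrogen member, N9-C6 is less advanced than C1-O8, and that C1-O8 is further along than N9-C6 at the transition state of the methyl member. As for the position on the path, the transition state is late in both members.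

Charges next, on the two ends of C1-O8. At the carbon, the charge on C1 at the transition state of the methyl member, 0.23 e, is more positive than that at the transition state of the hydrogen member, 0.04 e. At the oxygen, the charge on O8 at the transition state of the hydrogen member, -0.47 e, is more positive than that at the transition state of the methyl member, -0.53 e. For the rest, the two members are about the same in the charge on C6 and the charge on N9, all at the transition state. Where does each step end? The computed end points say that the reaction energy in electronic energy between the minima at the two ends of the path at ωB97M-V/def2-TZVP//B3LYP-D3(BJ)/def2-SVP in the gas phase for the hydrogen member, 42.9 kcal/mol, is lower than that for the methyl member, 46.0 kcal/mol.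

Which distance at the transition state goes along with the barrier in this pair?

In this pair the lower barrier in electronic energy above the minimum at the reactant end of the path at ωB97M-V/def2-TZVP//B3LYP-D3(BJ)/def2-SVP in the gas phase goes with the shorter N9-C6 distance at the transition state.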